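Let us start from what is drawn. On one side we have `[CH:7]#[N+:8][NH-:4]`, a chain of three heavy atoms: C7 carries one hydrogen and is drawn with a triple bond to N8, N8 carries the formal positive charge, and N4 at the far end carries one hydrogen and the formal negative charge. On the other side we have `CC(=O)O[CH:2]=[CH2:6]`, an alkene in which C2 bears the oxygen of the acetate group and C6 is an unsubstituted methylene end. The product is `CC(=O)O[C@@H:2]1[NH:4][N:8]=[CH:7][CH2:6]1`.

Reading the labels across the arrow, C7-C6 forms and N4-C2 forms. So the nitrogen end of the three-atom chain goes to the carbon that carries the acetoxy oxygen, and the carbon end goes to the methylene. C6-C2 drops to a single bond. C7-N8, drawn triple in the reactant, is drawn double in the product. At the saddle point the reacting atoms form a ring of five atoms: C7, N8, N4, C2 and C6.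

Now we need an energy, and with it a convention: what follows is electronic energy at B3LYP-D3(BJ)/def2-SVP in the gas phase wherever nothing else is named, with each barrier counted from the separated molecules. The saddle point and the minima on both sides were optimised there, and every other level on our board is a single point on those geometries.

What is open? How high is the barrier at the geometry's own level? And what does going to each of the other levels do to that number?

We take the shifts before the barriers, keeping the one family of levels apart from the other. To begin with, in electronic energy in the gas phase, the change from B3LYP-D3(BJ)/def2-SVP to B3LYP/6-31G(d)//B3LYP-D3(BJ)/def2-SVP raises the barrier, counted from the separated molecules, by 4.0 kcal/mol. Next, with the same basis set as that one, in electronic energy in the gas phase, the change from B3LYP-D3(BJ)/def2-SVP to B3LYP-D3(BJ)/6-31G(d)//B3LYP-D3(BJ)/def2-SVP lowers the barrier, counted from the separated molecules, by 1.3 kcal/mol.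

Then we turn to the other family. Here, in electronic energy in the gas phase, the change from B3LYP-D3(BJ)/def2-SVP to ωB97X-D/def2-SVP//B3LYP-D3(BJ)/def2-SVP raises the barrier, counted from the separated molecules, by 2.8 kcal/mol. And finally, in electronic energy in the gas phase, the change from B3LYP-D3(BJ)/def2-SVP to ωB97X-D/6-311+G(d,p)//B3LYP-D3(BJ)/def2-SVP raises the barrier, counted from the separated molecules, by 3.3 kcal/mol.

With the shifts on the board we write the barriers themselves beside them: on the geometries optimised at B3LYP-D3(BJ)/def2-SVP, the saddle point's and those of the minima on both sides, the barrier in electronic energy above the separated molecules in the gas phase comes to 4.2 kcal/mol at B3LYP-D3(BJ)/def2-SVP, 8.3 kcal/mol at B3LYP/6-31G(d), 2.9 kcal/mol at B3LYP-D3(BJ)/6-31G(d), 7.5 kcal/mol at ωB97X-D/6-311+G(d,p) and 7.0 kcal/mol at ωB97X-D/def2-SVP.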